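`FC(F)[CH2:3][OH:6].FC(F)(F)[C:1](c1ccncc1)=[O:4]`

Notes to self, one saddle point read at several levels.

C3 carries a difluoromethyl group, the hydroxyl group O6-H6 and the hydrogen H3. C1 is a carbonyl carbon with a double bond to O4; it carries a trifluoromethyl group and a pyridine ring, bonded through the ring carbon opposite the nitrogen. The reaction as drawn: `FC(F)[CH2:3][OH:6].FC(F)(F)[C:1](c1ccncc1)=[O:4]>>FC(F)[CH:3]=[O:6].FC(F)(F)[C@@H:1](c1ccncc1)[OH:4]`. Two bonds form, H3-C1 and H6-O4, and two break, H3-C3 and O6-H6. C3-O6 rises to a double bond and C1-O4 drops to a single bond.

The step drawn here, read from left to right, is an uncatalysed transfer of two hydrogens from an alcohol to a carbonyl group.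

The saddle point and the minima on both sides were optimised at B3LYP-D3(BJ)/def2-SVP, and every other level here is a single point on those geometries. How high is the barrier for this step, and how far does the number differ from level to level? What happens to the reaction energy on the same geometries?

Convention for these notes: unless something else is named, an energy here is an electronic energy at B3LYP-D3(BJ)/def2-SVP in the gas phase and a barrier is counted from the separated molecules. The reference for the barriers is a barrier that comes to 21.5 kcal/mol above the separated molecules, in electronic energy at B3LYP-D3(BJ)/def2-SVP in the gas phase. Going through the single points, one name after another, the first brings a barrier that comes to 27.9 kcal/mol above the separated molecules, in electronic energy at B3LYP/def2-SVP//B3LYP-D3(BJ)/def2-SVP in the gas phase. Swapping the basis set on the dispersion-corrected form brings a barrier that comes to 25.2 kcal/mol above the separated molecules, in electronic energy at B3LYP-D3(BJ)/6-31G(d)//B3LYP-D3(BJ)/def2-SVP in the gas phase. Swapping the functional on the original basis set brings a barrier that comes to 19.4 kcal/mol above the separated molecules, in electronic energy at PBE0-D3(BJ)/def2-SVP//B3LYP-D3(BJ)/def2-SVP in the gas phase. The final single point changes functional and basis set in one go and brings a barrier that comes to 31.2 kcal/mol above the separated molecules, in electronic energy at ωB97X-D/def2-TZVP//B3LYP-D3(BJ)/def2-SVP in the gas phase.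

Now the reaction energies, in the same order. The reference here is a 4.7 kcal/mol reaction energy between the separate, relaxed molecules of the two sides, in electronic energy at B3LYP-D3(BJ)/def2-SVP in the gas phase. The first single point brings a 5.2 kcal/mol reaction energy between the separate, relaxed molecules of the two sides, in electronic energy at B3LYP/def2-SVP//B3LYP-D3(BJ)/def2-SVP in the gas phase. The swapped basis set brings a 6.0 kcal/mol reaction energy between the separate, relaxed molecules of the two sides, in electronic energy at B3LYP-D3(BJ)/6-31G(d)//B3LYP-D3(BJ)/def2-SVP in the gas phase. The swapped functional brings a 4.5 kcal/mol reaction energy between the separate, relaxed molecules of the two sides, in electronic energy at PBE0-D3(BJ)/def2-SVP//B3LYP-D3(BJ)/def2-SVP in the gas phase. The final single point brings a 3.5 kcal/mol reaction energy between the separate, relaxed molecules of the two sides, in electronic energy at ωB97X-D/def2-TZVP//B3LYP-D3(BJ)/def2-SVP in the gas phase.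

How far does each barrier stand from the reference? Again in the same order, beginning with the first single point: set against B3LYP-D3(BJ)/def2-SVP, B3LYP/def2-SVP//B3LYP-D3(BJ)/def2-SVP raises the barrier, counted from the separated molecules, by 6.4 kcal/mol; both barriers are in electronic energy in the gas phase. For the swapped basis set, set against B3LYP-D3(BJ)/def2-SVP, B3LYP-D3(BJ)/6-31G(d)//B3LYP-D3(BJ)/def2-SVP raises the barrier, counted from the separated molecules, by 3.7 kcal/mol; both barriers are in electronic energy in the gas phase. For the swapped functional, set against B3LYP-D3(BJ)/def2-SVP, PBE0-D3(BJ)/def2-SVP//B3LYP-D3(BJ)/def2-SVP lowers the barrier, counted from the separated molecules, by 2.1 kcal/mol; both barriers are in electronic energy in the gas phase. And for the final single point, set against B3LYP-D3(BJ)/def2-SVP, ωB97X-D/def2-TZVP//B3LYP-D3(BJ)/def2-SVP raises the barrier, counted from the separated molecules, by 9.7 kcal/mol; both barriers are in electronic energy in the gas phase.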